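The isopropyl member is `CC(C)[N+:1]([B-:4](Cl)(Cl)[CH2:7][CH:9]=[CH2:2])=[CH2:5]>>CC(C)[N:1]([B:4](Cl)Cl)[CH2:5][CH2:2][CH:9]=[CH2:7]`, and the tert-butyl member is `CC(C)(C)[N+:1]([B-:4](Cl)(Cl)[CH2:7][CH:9]=[CH2:2])=[CH2:5]>>CC(C)(C)[N:1]([B:4](Cl)Cl)[CH2:5][CH2:2][CH:9]=[CH2:7]`. The two reactions shown share their class: either one, taken from left to right as drawn, is a transfer of the allyl group from boron to the imine carbon within the adduct of an allylborane with an imine, over a ring of six, giving an aminoborane.

The isopropyl member and the tert-butyl member each have one molecule on either side, and the labelled atoms are the same six in each: N1, B4, C2, C5, C7 and C9. On the left-hand side, N1 carries a formal positive charge and B4 a formal negative charge. There, N1 is bonded to B4 and doubly bonded to the methylene carbon C5, while B4 bears two chlorines and the allyl group, attached through C7, with its double bond between C9 and C2. On the right-hand side, no atom carries a formal charge. B4 has three neighbours, N1 and the two chlorines, and a chain runs from N1 through C5, C2 and C9 to the terminal methylene carbon C7. C2-C5 forms and C7-B4 breaks. N1-C5 drops to a single bond, C2-C9 drops to a single bond, and C9-C7 rises to a double bond. The one group that is changed is the isopropyl group of the isopropyl member, whose central carbon bears two methyl groups and a hydrogen; in the tert-butyl member, the tert-butyl group has three methyl groups on that carbon. On both sides of each reaction, this carbon is bonded directly to N1, an atom whose bonds change, and stands next to that atom, one atom away from B4 and C5.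

A difference of 1.0 kcal/mol or less is too close to call; above that, the lower reaction energy is the more negative or less positive one; either member's reaction energy is a difference between the reactant and the product, each at its lowest located minimum: right-hand side less left-hand side; the reaction energies compared are electronic ones, for the gas phase; the four numbers rest on the structures optimised at B3LYP-D3(BJ)/def2-SVP. For the reaction energy at M06-2X/def2-TZVP the calculation returns -19.2 kcal/mol for the isopropyl member and -18.0 kcal/mol for the tert-butyl member, so that the isopropyl member lies 1.2 kcal/mol lower. The isopropyl member has a reaction energy of -19.4 kcal/mol at ωB97M-V/def2-TZVP, the tert-butyl member one of -18.3 kcal/mol: a difference of 1.1 kcal/mol, and the isopropyl member lies lower. The difference, the tert-butyl member's reaction energy less the isopropyl member's, is what a formal exchange would cost or give: the tert-butyl member's reaction forwards together with the isopropyl member's backwards. The step from M06-2X/def2-TZVP to ωB97M-V/def2-TZVP changes the reaction energy of the isopropyl member by -0.2 kcal/mol and that of the tert-butyl member by -0.3 kcal/mol; the difference reads +1.2 kcal/mol at M06-2X/def2-TZVP and +1.1 kcal/mol at ωB97M-V/def2-TZVP and so changes by 0.1 kcal/mol. In this class, where 182 pairs of 134 reactions are counted, the median shift of a reaction energy is 0.3 kcal/mol in size, the median change of a difference 0.2 kcal/mol; eight in ten differences change by 0.3 kcal/mol or less; of 128 pairs with a lower member at M06-2X/def2-TZVP, that member is still the lower at ωB97M-V/def2-TZVP in 113, the other one in none, and the call is too close in 15; this pair was itself counted for the class. On a further pair from this class, take the difference as it stands at M06-2X/def2-TZVP and use that value at ωB97M-V/def2-TZVP: eight pairs out of ten stay within 0.3 kcal/mol; in 113 of the 128 ranked pairs the lower member stays the same; for a single reaction energy the median shift is 0.3 kcal/mol: above a difference's 0.2 kcal/mol, yet under twice that; the counts compare one setting with the other and give no verdict on either level. This pair's own difference changes by 0.1 kcal/mol between the two settings, within the rule's 0.3 kcal/mol; at M06-2X/def2-TZVP as at ωB97M-V/def2-TZVP, the lower reaction energy belongs to the isopropyl member.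

How often such an estimate holds was counted on some computed cases of the class; for further cases it may hold less often.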